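In `N#Cc1ccc([N+:6]([CH-:7][CH:3]=[CH2:4])=[CH2:2])cc1>>N#Cc1ccc([N:6]2[CH:7]=[CH:3][CH2:4][CH2:2]2)cc1`, the one bond that has to be made is C2-C4, and no bond has to be broken outright. The reactant is an azomethine ylide. N6 bears a formal positive charge and is doubly bonded to the methylene carbon C2, while its other carbon, C7, bears a formal negative charge and one hydrogen. C7 carries a vinyl group, drawn as a double bond between C3 and the terminal methylene carbon C4. The third group on N6 is a phenyl ring with a cyano group para to the nitrogen. C2 and C4 stand at the two ends of the chain of five atoms that runs C2, N6, C7, C3, C4. C2-C4 forms between these ends, N6-C2 drops to a single bond, C3-C4 drops to a single bond, and C7-C3 rises to a double bond. The product carries no formal charges, and N6 now has three single bonds. Its new ring holds five atoms, one of them nitrogen. This reaction's class has a card (a summary in numbers, counted over reactions of one class), which rests on 35 reactions of our own computing; each is, as drawn, a 1,5-electrocyclisation of a C-vinyl azomethine ylide; without exception they start from an azomethine ylide with a CH2 end, a vinyl group as the only group on its other carbon and a carbon group other than methyl on nitrogen. Electronic energies throughout, at ωB97M-V/def2-TZVP//B3LYP-D3(BJ)/def2-SVP in the gas phase; barriers are measured from the minimum at the reactant end of the path. Half of the card's barriers lie under 8.1 kcal/mol, half over it; the middle eight tenths reach from 7.6 kcal/mol to 9.4 kcal/mol. Estimating each member by the median of all the others gives a mean absolute error of 0.8 kcal/mol, and 89% of the members come out within two kcal/mol. Left out in its turn, this reaction is given 8.1 kcal/mol. Calculated, this reaction's barrier is 7.6 kcal/mol. That lies at the lower edge of the span of the card's middle eight tenths, within 0.1 kcal/mol of that end. At 0.5 kcal/mol too high, the estimate's miss is smaller than the card's mean error of 0.8 kcal/mol. At the saddle point, eight of ten of the card's reactions show C2-C4 at 2.46 Å to 2.52 Å; estimate 2.49 Å, calculation 2.51 Å.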